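What has to happen for this ring to give up carbon dioxide, `O=[C:9]1[CH2:4][CH:1]=[CH:5][C@H:6](c2ccccc2Cl)[O:8]1>>O=[C:9]=[O:8].Clc1ccccc1/[CH:6]=[CH:5]/[CH:1]=[CH2:4]`, and how high is the barrier?

Start with the bonds. C4-C9 breaks and C6-O8 breaks, and those are the only two bonds that are lost. No new bond joins atoms that were apart in the reactant. The rest is a change of order between atoms that stay bonded: C4-C1 rises to a double bond, C5-C6 rises to a double bond, O8-C9 rises to a double bond, and C1-C5 drops to a single bond.

Now read the reactant, `O=[C:9]1[CH2:4][CH:1]=[CH:5][C@H:6](c2ccccc2Cl)[O:8]1`, atom by atom. It is a six-membered lactone. Going round the ring from the carbonyl carbon C9, one meets the methylene carbon C4, then C1 and C5, which share the one carbon-carbon double bond of the ring, then C6, then the ring oxygen O8, which is bonded back to C9. C9 also carries the carbonyl oxygen, and that oxygen stays on it throughout. C6 bears one hydrogen and the ortho-chlorophenyl group, and it is the stereocentre of the ring.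

Trace the atoms out of the ring. C9 keeps O8 and its carbonyl oxygen and parts from C4, so the fragment that leaves is `O=[C:9]=[O:8]`, carbon dioxide, with both oxygens doubly bonded to C9. The four carbons C4, C1, C5 and C6 remain a chain, `[CH2:4]=[CH:1]/[CH:5]=[CH:6]/c1ccccc1Cl`, and that chain is a diene. C4 is its terminal methylene, C4-C1 and C5-C6 are its two double bonds, and C1-C5 is the single bond between them. The ortho-chlorophenyl group stays on C6, which is no stereocentre in the diene, and the C5-C6 double bond is drawn trans.

So one ring opens into two molecules, with two bonds broken and four bond orders changed in the same step. How high is the pass on this path?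

No structure was relaxed in a solvent: each number there rests on single points at the gas-phase geometries and is set against the gas phase; energies are electronic, at B3LYP-D3(BJ)/def2-SVP, the barrier counted from the minimum at the reactant end of the path; 0.5 kcal/mol or less counts as about the same. The calculation gives this step a barrier of 32.5 kcal/mol in the gas phase. In acetonitrile the conductor-like model lowers the barrier by 4.6 kcal/mol and SMD lowers it by 3.7 kcal/mol. In toluene the conductor-like model lowers the barrier by 2.3 kcal/mol and SMD lowers it by 1.7 kcal/mol. In the conductor-like model the barrier comes out 2.3 kcal/mol lower in acetonitrile than in toluene. The charges are IAO charges. The labelled atoms are the ring atoms of the lactone as drawn, C9, C4, C1, C5, C6 and O8: at them C4-C9 and C6-O8 break, C1-C5 drops to a single bond, C4-C1 rises to a double bond, C5-C6 rises to a double bond and O8-C9 rises to a double bond. At the transition state the labelled atoms bear about as much charge, signs aside, as at the reactant end of the path. Of every 100 steps computed alike whose labelled atoms bear about as much charge, signs aside, at the transition state, acetonitrile in the conductor-like model lowers the barrier in 54, leaves it about the same in 33 and raises it in 13: this step is one of the 54 with the lower barrier; in SMD acetonitrile lowers this step's barrier. This step's gas-phase barrier is better taken from ωB97M-V/def2-TZVP, which on the same geometries gives 39.6 kcal/mol.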